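`C[Si](C)(C)C[CH2:9][CH2:3][O:4][CH:8]=[O:7]`

C3 is a methylene carbon carrying O4, the ester oxygen of a formate group. O4 is bonded to C8, and C8 carries one hydrogen and the carbonyl oxygen O7. C9 is the neighbour of C3 and carries H9. The other neighbour of C9 is a methylene carbon bonded to a silicon atom with three methyl groups.

The step as drawn: `C[Si](C)(C)C[CH2:9][CH2:3][O:4][CH:8]=[O:7]>>C[Si](C)(C)C[CH:9]=[CH2:3].[O:4]=[CH:8][OH:7]`.

As drawn, from left to right, this step is an ester pyrolysis (syn elimination of an acid from a carboxylic or carbonic ester).

Reading the two sides: H9-O7 forms, H9-C9 breaks and C3-O4 breaks. C9-C3 rises to a double bond, O4-C8 rises to a double bond, and C8-O7 drops to a single bond. At the transition state the reacting atoms form a ring of six atoms.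

From the structures alone, the forecaster reasoned that positive charge would build at C3 during the transfer of H9. It reasoned that the silicon group would stabilise that charge and lower the barrier. The forecaster argued that the formate would be a slightly weaker base at O7, which should raise the barrier marginally. On the energy of the two sides, the forecaster reasoned that the new carbon-carbon pi bond would be weaker than the single bonds lost. Conjugation in the acid should make up for that only in part, so the step was expected to be modestly uphill in electronic energy.

Now the height of the saddle point. Barriers are counted from the reactant at its lowest located minimum; unless something else is named they are given in electronic energy, in the gas phase, at ωB97M-V/def2-TZVP//B3LYP-D3(BJ)/def2-SVP.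

The calculation finds a 52.8 kcal/mol barrier in electronic energy above the reactant at its lowest located minimum at ωB97M-V/def2-TZVP//B3LYP-D3(BJ)/def2-SVP in the gas phase.

The blind forecast of 41.0 kcal/mol for the barrier in electronic energy above the reactant at its lowest located minimum at ωB97M-V/def2-TZVP//B3LYP-D3(BJ)/def2-SVP in the gas phase lies 11.8 kcal/mol under the calculated value.

Next, the kinds of energy, one at a time. Zero-point energy comes in first, with a 47.6 kcal/mol barrier in electronic energy with zero-point energy above the reactant at its lowest located minimum at ωB97M-V/def2-TZVP//B3LYP-D3(BJ)/def2-SVP in the gas phase. Then comes a 47.8 kcal/mol barrier in enthalpy above the reactant at its lowest located minimum at ωB97M-V/def2-TZVP//B3LYP-D3(BJ)/def2-SVP in the gas phase. The next rung is a 46.9 kcal/mol barrier in free energy (harmonic, 1 atm) above the reactant at its lowest located minimum at ωB97M-V/def2-TZVP//B3LYP-D3(BJ)/def2-SVP in the gas phase. Treating the low modes gives a 47.2 kcal/mol barrier in free energy (low modes after Grimme, 1 atm) above the reactant at its lowest located minimum at ωB97M-V/def2-TZVP//B3LYP-D3(BJ)/def2-SVP in the gas phase.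

The standard state of a free energy for dissolved species is the reference concentration, fixed by convention, at which each species is counted. On that footing the step has a 46.9 kcal/mol barrier in free energy (harmonic, 1 M) above the reactant at its lowest located minimum at ωB97M-V/def2-TZVP//B3LYP-D3(BJ)/def2-SVP in the gas phase.

Now the same saddle point and minima at other levels. The barrier in electronic energy above the reactant at its lowest located minimum in the gas phase, always with the saddle point and the minima on both sides as optimised at B3LYP-D3(BJ)/def2-SVP, comes to 49.3 kcal/mol at B3LYP-D3(BJ)/def2-SVP, 47.6 kcal/mol at B3LYP-D3(BJ)/def2-TZVP, 49.8 kcal/mol at PBE0-D3(BJ)/def2-TZVP, 54.0 kcal/mol at ωB97X-D/def2-SVP and 52.8 kcal/mol at ωB97M-V/def2-TZVP.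

Solvent comes last. Going from the gas phase to a conductor-like polarizable continuum model of acetonitrile at B3LYP-D3(BJ)/def2-SVP, in electronic energy, lowers the barrier, counted from the reactant at its lowest located minimum, by 1.1 kcal/mol. Going from the gas phase to a conductor-like polarizable continuum model of toluene at B3LYP-D3(BJ)/def2-SVP, in electronic energy, moves the barrier, counted from the reactant at its lowest located minimum, by 0.7 kcal/mol, which counts as about the same.

Now where the step leads. The path has an 8.6 kcal/mol reaction energy in electronic energy between the minima at the two ends of the path at ωB97M-V/def2-TZVP//B3LYP-D3(BJ)/def2-SVP in the gas phase. The step ends with a 15.8 kcal/mol reaction energy in electronic energy between the separate, relaxed molecules of the two sides at ωB97M-V/def2-TZVP//B3LYP-D3(BJ)/def2-SVP in the gas phase.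

The blind forecast of 12.0 kcal/mol for the reaction energy in electronic energy between the separate, relaxed molecules of the two sides at ωB97M-V/def2-TZVP//B3LYP-D3(BJ)/def2-SVP in the gas phase lies 3.8 kcal/mol under the calculated value.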